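`[H]/N=[C:4](/N)[O:2][CH:9]=O`

Four atoms carry the whole change: C4, O2, C9 and H9, and at the saddle point they form a ring of four atoms. The starting molecule is `[H]/N=[C:4](/N)[O:2][CH:9]=O`. In it C4 holds an imine nitrogen, an amino group and O2. O2 leads on to C9, the formyl carbon, which bears H9 and a carbonyl oxygen.

What must happen for the products `[H]/N=[CH:4]/N` and `O=[C:9]=[O:2]` to appear? H9 has to leave C9 and arrive at C4, so C9-H9 breaks and C4-H9 forms. C4-O2 breaks in the same step, and C9-O2 rises to a double bond, which leaves C9 with two doubly bonded oxygens. The whole step is written `[H]/N=[C:4](/N)[O:2][CH:9]=O>>[H]/N=[CH:4]/N.O=[C:9]=[O:2]`.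

How high is the saddle point of such a hydrogen shift above the formate ester? A convention is needed for that: energies are given in electronic energy at B3LYP-D3(BJ)/def2-SVP in the gas phase, unless something else is named, and a barrier is counted from the minimum at the reactant end of the path. The structures of the saddle point and of the minima on either side were optimised at B3LYP-D3(BJ)/def2-SVP. There the climb comes out as a barrier in electronic energy above the minimum at the reactant end of the path at B3LYP-D3(BJ)/def2-SVP in the gas phase that comes to 58.1 kcal/mol. For the two ends of the path the same calculation yields a -21.0 kcal/mol reaction energy in electronic energy between the minima at the two ends of the path at B3LYP-D3(BJ)/def2-SVP in the gas phase.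

What is the share of the dispersion term in this number? With the term left out, the single points give a barrier in electronic energy above the minimum at the reactant end of the path at B3LYP/def2-SVP//B3LYP-D3(BJ)/def2-SVP in the gas phase that comes to 58.6 kcal/mol. Put as a difference, at B3LYP-D3(BJ)/def2-SVP, in electronic energy, the D3(BJ) dispersion term moves the barrier, counted from the minimum at the reactant end of the path, by 0.5 kcal/mol, which counts as about the same. The products then lie at a -21.6 kcal/mol reaction energy in electronic energy between the minima at the two ends of the path at B3LYP/def2-SVP//B3LYP-D3(BJ)/def2-SVP in the gas phase.

What does the next level make of the same set of structures? Its single points amount to a barrier in electronic energy above the minimum at the reactant end of the path at M06-2X/def2-TZVP//B3LYP-D3(BJ)/def2-SVP in the gas phase that comes to 66.9 kcal/mol. Against the geometry's own level, in electronic energy in the gas phase, the change from B3LYP-D3(BJ)/def2-SVP to M06-2X/def2-TZVP//B3LYP-D3(BJ)/def2-SVP raises the barrier, counted from the minimum at the reactant end of the path, by 8.8 kcal/mol. Between the minima this level finds a -19.8 kcal/mol reaction energy in electronic energy between the minima at the two ends of the path at M06-2X/def2-TZVP//B3LYP-D3(BJ)/def2-SVP in the gas phase.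

One level remains. How does the saddle point stand there? Between the minima the result is a -20.6 kcal/mol reaction energy in electronic energy between the minima at the two ends of the path at ωB97M-V/def2-TZVP//B3LYP-D3(BJ)/def2-SVP in the gas phase. The computed climb is a barrier in electronic energy above the minimum at the reactant end of the path at ωB97M-V/def2-TZVP//B3LYP-D3(BJ)/def2-SVP in the gas phase that comes to 64.4 kcal/mol. Set beside the geometry's own level, in electronic energy in the gas phase, the change from B3LYP-D3(BJ)/def2-SVP to ωB97M-V/def2-TZVP//B3LYP-D3(BJ)/def2-SVP raises the barrier, counted from the minimum at the reactant end of the path, by 6.2 kcal/mol.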